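What could you have seen, had you sat where the forecaster sat? The structures, the bonds that change, the level, the medium and the question asked. No number of the calculation reached it: no length, no energy, no charge. So let us read the same drawing: `N#CCC[C:8](CCC#N)=[O+:7][O-:1].[OH2:4]>>N#CCC[C:8](CCC#N)([O:7][OH:1])[OH:4]`.

The step drawn here, read from left to right, is a gas-phase addition of the O-H bond of a single water or alcohol molecule across a carbonyl oxide.

Partner A is `N#CCC[C:8](CCC#N)=[O+:7][O-:1]`, which bears O1, O7 and C8, and partner B is `[OH2:4]`, which bears O4 and H4. Look at C8. It carries two chains, each ending in a cyano group, and a double bond to O7. O7 bears a formal positive charge and is joined to O1, which bears a formal negative charge. What has to happen? C8-O4 forms, O1-H4 forms, O4-H4 breaks, and C8-O7 drops to a single bond.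

How high should the climb be? The forecaster reasoned that the two chains would make C8 more electron-rich and raise the barrier. It reasoned that the remote cyano groups would pull electron density away and partly compensate. The forecaster argued that bringing two separate molecules together would add an entropy cost to the electronic barrier. The forecaster inferred one figure for the free-energy barrier from these three points.

And the look of the transition state? The forecaster reasoned that two strong new bonds would make the step strongly exothermic and place the transition state early. It reasoned that O4 would lead the approach to C8, and that O4-H4 would be only modestly stretched, with the transfer of H4 to O1 lagging. The forecaster guessed one length for each of these two bonds.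

Now turn to the calculation. What kind of path connects the two ends? The path runs in one stage.

Look at the carbon end of the new bonds. The path finishes with C8-O4 measuring 1.42 Å at the product end of the path, and the computed saddle structure has C8-O4 measuring 1.99 Å at the transition state. The forecast of 1.85 Å for C8-O4 was 0.14 Å too short, which counts as a hit.

What about the bond inside the water molecule? The path opens with O4-H4 measuring 0.98 Å at the reactant end of the path, and the saddle structure has O4-H4 measuring 1.11 Å at the transition state. The forecast of 1.10 Å for O4-H4 was 0.01 Å too short, which counts as a hit.

Where does H4 stand relative to O1? The same structure has O1-H4 measuring 1.40 Å, and the path finishes with O1-H4 measuring 0.97 Å at the product end of the path.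

Lengths alone leave you short of a measure of progress, so we need one more convention: by bond order is meant the Wiberg bond order in the IAO basis, by charge the IAO charge, at B3LYP-D3(BJ)/def2-SVP. At the saddle you find a bond order of 0.36 for C8-O4 at the transition state, and beside it a bond order of 1.34 for C8-O7. How far has each bond come? C8-O4 has covered 37% of the way to its product bond order; O1-H4 has covered 31% of the way to its product bond order; O4-H4 has covered 29% of the way to its product bond order. O1-H4 and O4-H4 are about equally far along at the transition state, and along the path O1-H4 and O4-H4 change together. The three forming and breaking bonds have made 33% of their change in bond order on average at the transition state. The blind forecast that the transition state would be early holds: this is an early transition state.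

Has charge moved between the partners? Partner B has given up 0.06 e of charge at the transition state, and partner A has taken up 0.06 e of charge at the transition state. Which pair of frontier orbitals stands closest? The gap from the HOMO of partner B to the LUMO of partner A at B3LYP-D3(BJ)/def2-SVP, 5.3 eV, is smaller than the gap from the HOMO of partner A to the LUMO of partner B at B3LYP-D3(BJ)/def2-SVP, 8.1 eV.

We come to the energies, and you need their convention: unless something else is named, an energy here is a free energy (harmonic, 1 atm) at ωB97M-V/def2-TZVP on geometries from B3LYP-D3(BJ)/def2-SVP in the gas phase, and a barrier is counted from the separated molecules. What does it cost to bend the partners into shape? The electronic distortion energy of partner B at B3LYP-D3(BJ)/def2-SVP in the gas phase, 9.5 kcal/mol, is smaller than that of partner A, 18.9 kcal/mol. Against that stands an electronic interaction energy of -35.3 kcal/mol between the two distorted partners at the transition state at B3LYP-D3(BJ)/def2-SVP in the gas phase.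

The step as a whole has a reaction energy in free energy (harmonic, 1 atm) between the separate, relaxed molecules of the two sides at ωB97M-V/def2-TZVP//B3LYP-D3(BJ)/def2-SVP in the gas phase that comes to -31.7 kcal/mol.

And the climb itself? The calculation gives a barrier of 10.8 kcal/mol in free energy (harmonic, 1 atm) above the separated molecules at ωB97M-V/def2-TZVP//B3LYP-D3(BJ)/def2-SVP in the gas phase. The blind forecast of 25.0 kcal/mol for the barrier in free energy (harmonic, 1 atm) above the separated molecules at ωB97M-V/def2-TZVP//B3LYP-D3(BJ)/def2-SVP in the gas phase was 14.2 kcal/mol too high.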